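The diene `[CH2:9]=[C:8]1CC[C:3]1=[CH2:6]` carries two methylene ends, C6 and C9, on the neighbouring carbons C3 and C8 of a four-membered ring; the thiocarbonyl compound `C[CH:1]=[S:2]` has a methyl group and a hydrogen on C1, and S2 is bonded to C1 alone. The reaction as drawn is `C1C[C:3](=[CH2:6])[C:8]1=[CH2:9].C[CH:1]=[S:2]>>C[C@H:1]1[CH2:9][C:8]2=[C:3](CC2)[CH2:6][S:2]1`. As drawn, from left to right, this step is a hetero-Diels-Alder reaction of a diene with a thiocarbonyl compound. Two bonds form: C9-C1 and C6-S2. C9-C8 drops to a single bond, C3-C6 drops to a single bond and C1-S2 drops to a single bond, while C3-C8 rises to a double bond. The product `C[C@H:1]1[CH2:9][C:8]2=[C:3](CC2)[CH2:6][S:2]1` holds a new six-membered ring, fused to the four-membered ring at C3-C8, and C1 now bears methyl, hydrogen, C9 and S2 as a stereocentre. Barriers from the separated molecules, in electronic energy, in the gas phase, on geometries optimised at B3LYP-D3(BJ)/def2-SVP. Between B3LYP-D3(BJ)/def2-SVP and B3LYP-D3(BJ)/def2-TZVP this step's barrier moves by +2.7 kcal/mol: from 3.2 kcal/mol to 5.9 kcal/mol. The moves of 148 steps computed alike in its class have the median +3.6 kcal/mol; eight of ten are found in the span from +2.6 kcal/mol to +4.5 kcal/mol: this step lies inside that span. Take what B3LYP-D3(BJ)/def2-SVP gives for the barrier of a next step computed alike, add the class's median, and the result estimates the B3LYP-D3(BJ)/def2-TZVP barrier within an allowance of 1.0 kcal/mol: in the class itself that held for eight of ten or more of the steps. With no median added, this step's two barriers, 3.2 kcal/mol and 5.9 kcal/mol, are 2.7 kcal/mol apart; with the median added the sum reads 6.8 kcal/mol and misses by 0.9 kcal/mol: within the allowance. This step is not among the 148 steps counted.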